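For the reaction `Br[C:3]([CH:8]=[CH2:6])=[CH2:7].O=[N+]([O-])c1ccc(C[CH:9]=[O:4])cc1>>O=[N+]([O-])c1ccc(C[C@@H:9]2[CH2:6][CH:8]=[C:3](Br)[CH2:7][O:4]2)cc1`, what exactly is "the barrier", when one saddle point seems to come with several different numbers?

Let us start with the bonds that have to change. C6-C9 and C7-O4 are the two bonds that form. C6-C8, C3-C7 and C9-O4 each drop to a single bond, and C8-C3 rises to a double bond. C7 and C6 are the two methylene ends of the bromine-bearing molecule, and C9 and O4 are the carbon and oxygen of the aldehyde group. The product therefore has a ring of six atoms, C6, C8, C3, C7, O4 and C9, with bromine still on C3.

The step drawn here, read from left to right, is a hetero-Diels-Alder reaction of a diene with a heterodienophile.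

In the transition state the reacting atoms form a ring of six atoms, and its shape is exo. Now to your question. How high is that saddle point, and what becomes of its height as we move from one kind of energy to the next?

We need a convention for the first figure: here the level is ωB97M-V/def2-TZVP//B3LYP-D3(BJ)/def2-SVP in the gas phase, energies are told in electronic energy and a barrier is measured from the separated molecules, save where something else is named. On this basis the calculation finds a barrier of 25.5 kcal/mol in electronic energy above the separated molecules at ωB97M-V/def2-TZVP//B3LYP-D3(BJ)/def2-SVP in the gas phase.

Zero-point energy is the vibrational energy that a molecule keeps even in its vibrational ground state. Counting this term, the step has a barrier of 27.7 kcal/mol in electronic energy with zero-point energy above the separated molecules at ωB97M-V/def2-TZVP//B3LYP-D3(BJ)/def2-SVP in the gas phase.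

Enthalpy comes next, with a barrier of 26.8 kcal/mol in enthalpy above the separated molecules at ωB97M-V/def2-TZVP//B3LYP-D3(BJ)/def2-SVP in the gas phase.

Free energy then brings a barrier of 41.5 kcal/mol in free energy (harmonic, 1 atm) above the separated molecules at ωB97M-V/def2-TZVP//B3LYP-D3(BJ)/def2-SVP in the gas phase.

What about the low vibrational modes? The other treatment of those modes yields a barrier of 42.5 kcal/mol in free energy (low modes after Grimme, 1 atm) above the separated molecules at ωB97M-V/def2-TZVP//B3LYP-D3(BJ)/def2-SVP in the gas phase.

And the standard state? With harmonic modes again, the other standard state brings a barrier of 39.6 kcal/mol in free energy (harmonic, 1 M) above the separated molecules at ωB97M-V/def2-TZVP//B3LYP-D3(BJ)/def2-SVP in the gas phase. That same standard state, with the other treatment of the low modes, comes with a barrier of 40.6 kcal/mol in free energy (low modes after Grimme, 1 M) above the separated molecules at ωB97M-V/def2-TZVP//B3LYP-D3(BJ)/def2-SVP in the gas phase.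

Each of these figures belongs to one and the same saddle point, so each answers your question once its kind of energy is named.

Where does the step lead? The step has a reaction energy that comes to -27.9 kcal/mol in electronic energy between the minima at the two ends of the path at ωB97M-V/def2-TZVP//B3LYP-D3(BJ)/def2-SVP in the gas phase. It also has a reaction energy that comes to -26.7 kcal/mol in electronic energy between the minima at the two ends of the path at B3LYP-D3(BJ)/def2-SVP in the gas phase.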